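`CC[S@@:4]([CH2:3][CH3:1])=[N:9]S(=O)(=O)COC`

What is the barrier of this step, and how does its number depend on the kind of energy, the level of theory and the medium? S4 bears two ethyl groups and is doubly bonded to N9. N9 carries a sulfonyl group, and the sulfur of that group bears a methoxymethyl group. In the ethyl group that reacts, C3 is bonded to S4, and C1 is the methyl end, which holds H1. The step as drawn is `CC[S@@:4]([CH2:3][CH3:1])=[N:9]S(=O)(=O)COC>>[CH2:1]=[CH2:3].CC[S:4][NH:9]S(=O)(=O)COC`. Along the chain H1, C1, C3, S4, N9 there are five atoms, with H1 and N9 at its two ends. H1-N9 forms, H1-C1 breaks, C3-S4 breaks, S4-N9 drops to a single bond, and C1-C3 rises to a double bond. The step drawn here, read from left to right, is a syn elimination of a sulfilimine over five centres, the nitrogen taking the beta hydrogen, giving an alkene and a sulfenamide.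

Three things are open. How high is the saddle point above the reactant? How does that height change from one kind of energy to the next? How does it change with the level and the medium? Unless something else is named, barriers are counted from the reactant at its lowest located minimum and given in electronic energy, in the gas phase, at ωB97M-V/def2-TZVP//B3LYP-D3(BJ)/def2-SVP. The calculation gives a 35.5 kcal/mol barrier in electronic energy above the reactant at its lowest located minimum at ωB97M-V/def2-TZVP//B3LYP-D3(BJ)/def2-SVP in the gas phase.

That bare electronic energy is the starting point. The first correction is the zero-point energy. The step then has a 31.7 kcal/mol barrier in electronic energy with zero-point energy above the reactant at its lowest located minimum at ωB97M-V/def2-TZVP//B3LYP-D3(BJ)/def2-SVP in the gas phase. The enthalpy of activation is the difference in enthalpy between the saddle point and the reactant. For this step the enthalpy gives a 31.5 kcal/mol barrier in enthalpy above the reactant at its lowest located minimum at ωB97M-V/def2-TZVP//B3LYP-D3(BJ)/def2-SVP in the gas phase. Free energy is the next kind, and the step has a 31.7 kcal/mol barrier in free energy (harmonic, 1 atm) above the reactant at its lowest located minimum at ωB97M-V/def2-TZVP//B3LYP-D3(BJ)/def2-SVP in the gas phase. What does the treatment of the low modes do? The saddle point then carries a 31.8 kcal/mol barrier in free energy (low modes after Grimme, 1 atm) above the reactant at its lowest located minimum at ωB97M-V/def2-TZVP//B3LYP-D3(BJ)/def2-SVP in the gas phase. And the standard state? The harmonic treatment then gives a 31.7 kcal/mol barrier in free energy (harmonic, 1 M) above the reactant at its lowest located minimum at ωB97M-V/def2-TZVP//B3LYP-D3(BJ)/def2-SVP in the gas phase. The treatment after Grimme gives a 31.8 kcal/mol barrier in free energy (low modes after Grimme, 1 M) above the reactant at its lowest located minimum at ωB97M-V/def2-TZVP//B3LYP-D3(BJ)/def2-SVP in the gas phase.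

Now the geometries stay as they are and the level of theory changes. With the saddle point and the minima on both sides kept as optimised at B3LYP-D3(BJ)/def2-SVP, the barrier in electronic energy above the reactant at its lowest located minimum in the gas phase comes to 24.6 kcal/mol at B3LYP-D3(BJ)/def2-SVP, 27.5 kcal/mol at B3LYP/6-31G(d), 34.4 kcal/mol at M06-2X/def2-TZVP and 35.5 kcal/mol at ωB97M-V/def2-TZVP. What does each single-point level add to the barrier of the level used for the geometries? With B3LYP-D3(BJ)/def2-SVP as the reference, B3LYP/6-31G(d)//B3LYP-D3(BJ)/def2-SVP gives a barrier, counted from the reactant at its lowest located minimum, that is 2.9 kcal/mol higher, in electronic energy in the gas phase. With B3LYP-D3(BJ)/def2-SVP as the reference, M06-2X/def2-TZVP//B3LYP-D3(BJ)/def2-SVP gives a barrier, counted from the reactant at its lowest located minimum, that is 9.8 kcal/mol higher, in electronic energy in the gas phase.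

Last comes the medium, with two continuum models for each of two solvents. At B3LYP-D3(BJ)/def2-SVP, in electronic energy, a conductor-like polarizable continuum model of toluene in place of the gas phase raises the barrier, counted from the reactant at its lowest located minimum, by 1.8 kcal/mol. At B3LYP-D3(BJ)/def2-SVP, in electronic energy, the SMD (solvation model based on density) continuum model of toluene in place of the gas phase raises the barrier, counted from the reactant at its lowest located minimum, by 1.1 kcal/mol. At B3LYP-D3(BJ)/def2-SVP, in electronic energy, a conductor-like polarizable continuum model of acetonitrile in place of the gas phase raises the barrier, counted from the reactant at its lowest located minimum, by 3.3 kcal/mol. At B3LYP-D3(BJ)/def2-SVP, in electronic energy, the SMD (solvation model based on density) continuum model of acetonitrile in place of the gas phase raises the barrier, counted from the reactant at its lowest located minimum, by 3.0 kcal/mol.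

Where does the step lead? It leads to the alkene `C=C` and the sulfenamide `CCSNS(=O)(=O)COC`. The step has a reaction energy that comes to 4.7 kcal/mol in electronic energy between the minima at the two ends of the path at ωB97M-V/def2-TZVP//B3LYP-D3(BJ)/def2-SVP in the gas phase. It also has a reaction energy that comes to -2.7 kcal/mol in electronic energy between the minima at the two ends of the path at B3LYP-D3(BJ)/def2-SVP in the gas phase.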